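The forecaster could see the structures and the bonds that change. It could see no number of the calculation. The reaction as drawn is `c1(CN)c(C[N:4]([C@@H]2c3c(CCC2)cccn3)C)ncc2ccccc21.[CH2:1]([Br:9])C=C>>C=C[CH2:1][N@@+:4](C)(Cc1ncc2ccccc2c1CN)[C@H]1CCCc2cccnc21.[Br-:9]`.

What happens here is a halide displacement at carbon by a tertiary amine.

What do the structures themselves say? In the substrate, N4 bears three carbon groups. In the allyl bromide, C1 carries Br9 and a vinyl group. N4-C1 forms and C1-Br9 breaks. In the products, N4 bears a formal positive charge and Br9 stands alone as bromide.

How high should the barrier be? The forecaster reasoned that two neutral partners turning into a cation and an anion would be poorly rewarded here. It reasoned that the vinyl group beside C1 would lower the barrier, and that a weak carbon-bromine bond would help too. The forecaster argued that the three groups on N4 would impede the attack. It expected the aminomethyl group near the reaction centre to offer its hydrogens to the departing bromine, but that gain should be only partial. The forecaster judged that these effects would partly cancel.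

What lengths should the transition state show? The forecaster expected C1-Br9 to be stretched beyond its normal length. It expected N4-C1 to be slightly long because of the groups on N4.

Now the calculation. The origin of both energies and geometries is OrbMol v2, which is a neural network potential. In what follows, energies are gas-phase free energy (298 K and 1 atm, low modes treated after Grimme), counted from the partners' complex, unless said otherwise.

How high is the step? The calculation gives a 27.7 kcal/mol barrier. The blind forecast of 21.0 kcal/mol for the barrier ended up 6.7 kcal/mol too low. The path began from a single starting conformer.

How much bonding does the saddle point hold? Here, bond orders (Wiberg) and charges are those of GFN2-xTB. The two changing bonds come out with a bond order of 0.37 for N4-C1 in the transition state and a bond order of 0.41 for C1-Br9.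

What of the carbon-bromine bond? The computed structures have C1-Br9 of length 1.96 Å at the reactant end, and beside it C1-Br9 measuring 2.60 Å in the transition state. The forecast of 2.48 Å for C1-Br9 ended up 0.12 Å too short.

And the bond between nitrogen and carbon? The optimised structures have N4-C1 of length 1.53 Å at the path's product end, and beside it N4-C1 measuring 2.00 Å at the transition state. The forecast of 2.10 Å for N4-C1 lay 0.10 Å too long. The potential was fitted to ωB97M-V with def2-TZVPD.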